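`COC(OC)c1ccc([C:4]2=[CH:1][C:2](=[O:3])[C:7](=[O:6])[O:8]2)cc1`

O8-C7 and C7-C2 are the two bonds that have to break in `COC(OC)c1ccc([C:4]2=[CH:1][C:2](=[O:3])[C:7](=[O:6])[O:8]2)cc1>>COC(OC)c1ccc([C:4]([CH:1]=[C:2]=[O:3])=[O:8])cc1.[C-:7]#[O+:6]`, and no bond has to be made between atoms that are apart in the reactant.

As drawn, from left to right, this step is a loss of carbon monoxide from a furan-2,3-dione to an alpha-oxoketene.

What does the reactant hold at these atoms? Its five-membered ring is made of C4, C1, C2, C7 and O8, with O8 as the one ring oxygen. C2 bears O3 and C7 bears O6, each by a double bond, and these two carbonyl carbons are neighbours in the ring, joined by C7-C2. O8 links C7 to C4. C4 and C1 are joined by a double bond, and C1 carries one hydrogen.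

What sits on the ring beyond these atoms? C4 carries a benzene ring. The carbon para to C4 on that benzene ring carries a dimethoxymethyl group, a carbon with two methoxy groups and one hydrogen. Neither the benzene ring nor this group has a bond on the list of changes.

Which atoms make up the small product? C7 has two ring bonds, to C2 and to O8, and these are the two that break. C7 and O6 are then a molecule of their own, carbon monoxide. C7-O6 rises to a triple bond, drawn with a formal negative charge on C7 and a formal positive charge on O6.

What is new in the large product? The five-membered ring is gone, and an open chain stands in its place. O8-C4 rises to a double bond, C1-C4 drops to a single bond, and C2-C1 rises to a double bond. C4 is now a ketone carbon bearing O8, the benzene ring and C1. C1 keeps its hydrogen, and C2 is the ketene carbon, with double bonds to C1 and to O3.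

In this class one molecule passes through the saddle point; level, geometries and harmonic frequencies: B3LYP-D3(BJ)/def2-SVP; an ideal gas, 298.15 K, 1 atm; barriers count from the reactant at its lowest located minimum. From electronic to Gibbs free energy a barrier adds three changes: zero-point energy, thermal enthalpy, and entropy times minus the temperature. The barrier goes from 28.7 kcal/mol in electronic energy to 23.9 kcal/mol in free energy: by -4.8 kcal/mol. By itself the entropy term is -2.8 kcal/mol: on one molecule's way to the saddle point, translation and nearly all rotation stay as they were. 313 reactions of the class are counted: their median correction is -4.0 kcal/mol, and four of five run from -4.5 kcal/mol to -3.2 kcal/mol; here it lies under that range. Among these reactions a correction of -4.0 kcal/mol brought the electronic barrier to the one in free energy, within a margin of 0.8 kcal/mol, in at least four cases in five. Here: 28.7 kcal/mol less 4.0 kcal/mol leaves 24.7 kcal/mol, against 23.9 kcal/mol computed: 0.8 kcal/mol apart, inside the margin; the margin is the longer of that range's two sides from the median, so a reaction beyond the end nearer the median can still lie inside it.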